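Question: what do the two sides of this step show as drawn, and what margin does the step give for a further one of its class?

The nitrile imine `C[N-:6][N+:7]#[C:9]C(F)(F)F` carries a methyl group on N6 and a trifluoromethyl group on C9, with N7 between those two atoms; N6 is formally negative and N7 formally positive. The alkene `CC(=O)N[CH:4]=[CH2:2]` carries the nitrogen of an acetamide group on C4, and its other alkene carbon, C2, is a methylene end. The product is `CC(=O)N[C@@H:4]1[C:9](C(F)(F)F)=[N:7][N:6](C)[CH2:2]1`.

As drawn, from left to right, this step is a 1,3-dipolar cycloaddition of a nitrile imine to an alkene.

Every atom of both partners stands in the product, and no pair of bonded atoms comes apart. Two bonds form. The new C9-C4 bond joins the carbon bearing the trifluoromethyl group to the carbon bearing the acetamide nitrogen, and the new N6-C2 bond joins the nitrogen bearing the methyl group to the methylene end. C4-C2 drops to a single bond. C9-N7, drawn triple in the nitrile imine, is drawn double in the product, and the product carries no formal charges. The five-membered ring consists of C4, C9, N7, N6 and C2. C4 is a stereocentre in the product, drawn with a defined configuration.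

The geometries come from B3LYP-D3(BJ)/def2-SVP and stay the same at both levels; by reaction energy is meant the difference between the separate, relaxed molecules of the two sides; all energies are electronic energies in the gas phase. The reaction energy of this step is -66.1 kcal/mol at B3LYP-D3(BJ)/def2-SVP, -57.9 kcal/mol at B3LYP-D3(BJ)/def2-TZVP, a shift of +8.2 kcal/mol. For this class (323 counted steps), the shift has its median at +6.8 kcal/mol; +5.8 kcal/mol to +9.1 kcal/mol holds eight of ten; this step, one of those counted, lies inside that span. With a further step of this class in hand, the estimate of the reaction energy at B3LYP-D3(BJ)/def2-TZVP is the value at B3LYP-D3(BJ)/def2-SVP plus 6.8 kcal/mol, give or take 2.3 kcal/mol, as far as that span reaches from the median; such a margin covers the move from one level to the other and says nothing of the error left at the second. Applied to this step, the rule turns -66.1 kcal/mol into -59.3 kcal/mol (plus 6.8 kcal/mol), against -57.9 kcal/mol at B3LYP-D3(BJ)/def2-TZVP, 1.4 kcal/mol away, inside the margin. B3LYP-D3(BJ)/def2-TZVP puts this step's reaction energy too high: on the same geometries ωB97M-V/def2-TZVP gives -70.2 kcal/mol.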